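Which bonds have to be made and broken, label by label, in `FC(F)(F)OC[C:1]#[CH:9].Cl[B:8](Cl)[Cl:4]>>FC(F)(F)OC/[C:1](=[CH:9]/[B:8](Cl)Cl)[Cl:4]`? As drawn, from left to right, this step is a haloboration of an alkyne, boron and the halogen adding to one side over four centres. You need two new bonds and you lose one: C9-B8 forms, C1-Cl4 forms, and B8-Cl4 breaks. What is the alkyne here? It is a propargyl trifluoromethyl ether with a terminal triple bond between C1 and C9. C9 carries one hydrogen. C1 carries a methylene group, and that methylene is joined to an oxygen that bears the trifluoromethyl group. And the other molecule? It is boron trichloride: B8 bears three chlorines, and Cl4 is one of them. Now look at the product side. You have a single molecule there, an alkenyl dichloroborane, and Cl4 has passed from B8 to C1. C9 bears a hydrogen and B8, and B8 bears two chlorines. C1 bears Cl4 and the methylene group. The link between C1 and C9 is drawn as a double bond. Across it, you find B8 and the methylene group drawn trans, and B8 and Cl4 drawn cis. Each reaction energy is taken between the separate, relaxed molecules of the two sides; both levels are run on one set of geometries, from B3LYP-D3(BJ)/def2-SVP; electronic energies in the gas phase are used throughout. This step's reaction energy reads -20.6 kcal/mol at M06-2X/def2-TZVP and -21.7 kcal/mol at ωB97M-V/def2-TZVP, a shift of -1.1 kcal/mol. Within the class, over 62 counted steps, the shift has its median at -1.2 kcal/mol; -1.7 kcal/mol to -0.5 kcal/mol holds eight of ten; this step is among those counted and lies inside that span. For a further step of this class, its reaction energy at M06-2X/def2-TZVP less 1.2 kcal/mol stands for the one at ωB97M-V/def2-TZVP, usually to within 0.7 kcal/mol, that span's farthest reach from its median; the margin tells how well the one level can stand in for the other in this class, not how accurate either is. Worked on this step, -20.6 kcal/mol less 1.2 kcal/mol makes -21.8 kcal/mol; at ωB97M-V/def2-TZVP the calculation gives -21.7 kcal/mol; the difference, 0.1 kcal/mol, is inside the margin.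

How often such an estimate holds was counted on some computed cases of the class; for further cases it may hold less often.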